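`C[C@@H]1[C@@H](CO)[C@H:7]2[C:4](=O)[O:5][C@@H:9]1[CH:3]=[CH:2]2>>O=[C:4]=[O:5].C[C@@H]1[C@@H](CO)[CH:7]=[CH:2][CH:3]=[CH:9]1` and `CC[C@H]1[C@H](C)[C@@H:9]2[CH:3]=[CH:2][C@H:7]1[C:4](=O)[O:5]2>>O=[C:4]=[O:5].CC[C@H]1[C@H](C)[CH:9]=[CH:3][CH:2]=[CH:7]1`.

Taken from left to right as drawn, each of the two reactions is a retro-Diels-Alder loss of carbon dioxide from the bicyclic adduct of a 2-pyrone and an alkene.

The reacting atoms carry the same labels in the hydroxymethyl member and the ethyl member, and the bonds that change are the same. On the left-hand side of each stands one bicyclic molecule, built on a six-membered carbon ring. A two-atom bridge spans C7 and C9 of that ring: the carbonyl carbon C4 sits on C7, the bridge oxygen O5 on C9. A double bond joins C2 and C3. On the right-hand side of each stand two molecules, carbon dioxide and a cyclohexadiene. Two bonds are gone on the right: C7-C4 breaks and C9-O5 breaks. C7-C2 rises to a double bond, C3-C9 rises to a double bond, and C2-C3 drops to a single bond. O5-C4 rises to a double bond, in the carbon dioxide, where C4 now keeps both its oxygens and nothing else. The one changed group is the substituent on the ring carbon bonded to C7: hydroxymethyl in the hydroxymethyl member, ethyl in the ethyl member. On the left-hand side that group sits next to C7. On the right-hand side it holds the same place, next to C7, which is now one end of the diene, with C9 the other end.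

The same structures, those optimised at B3LYP-D3(BJ)/def2-SVP, are used at both levels; either member's reaction energy is a difference between the separate, relaxed molecules of the two sides: right-hand side less left-hand side; the four reaction energies are electronic energies, computed for the gas phase; two reaction energies within 1.0 kcal/mol of each other are too close to call; otherwise the more negative one is named as the lower.

The reaction energies at B3LYP-D3(BJ)/def2-SVP are -0.1 kcal/mol (the hydroxymethyl member) and -1.5 kcal/mol (the ethyl member): a difference of 1.4 kcal/mol, and the ethyl member lies lower.

At ωB97M-V/def2-TZVP the hydroxymethyl member shows a reaction energy of 0.3 kcal/mol, the ethyl member one of 0.3 kcal/mol; the two are the same to the tenth: too close to call.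

The ethyl member's reaction energy less the hydroxymethyl member's equals the energy of an exchange on paper, in which the ethyl member's reaction runs forwards and the hydroxymethyl member's backwards.

Between B3LYP-D3(BJ)/def2-SVP and ωB97M-V/def2-TZVP the shifts in reaction energy are +0.4 kcal/mol for the hydroxymethyl member, +1.8 kcal/mol for the ethyl member; the difference between the two changes by 1.4 kcal/mol, from -1.4 kcal/mol to 0.0 kcal/mol.

The count for this class covers 115 pairs built from 117 reactions: the median sizes are 1.4 kcal/mol for the shift of a reaction energy and 0.4 kcal/mol for the change of a difference; in eight pairs out of ten the change stays at 0.7 kcal/mol or less; 53 pairs can be ranked at B3LYP-D3(BJ)/def2-SVP, and at ωB97M-V/def2-TZVP the ranking is unchanged in 46, reversed in none and lost, as too close, in 7; this pair was itself counted for the class.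

For a pair of the class that was not counted, the difference at B3LYP-D3(BJ)/def2-SVP serves as the estimate at ωB97M-V/def2-TZVP, to within 0.7 kcal/mol eight times out of ten; of the 53 ranked pairs the ranking survives in 46; single reaction energies are shifted at least twice as much, 1.4 kcal/mol against 0.4 kcal/mol in the median; the 0.7 kcal/mol reflects how the differences scatter, not how accurate either level is.

For this pair the rule is off by 1.4 kcal/mol, a miss outside the 0.7 kcal/mol that covers eight pairs in ten; the ethyl member lies lower at B3LYP-D3(BJ)/def2-SVP, while at ωB97M-V/def2-TZVP no lower member can be named.

How often such an estimate holds was counted on some computed cases of the class; for further cases it may hold less often.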